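Start with what the drawing gives away. One partner is `C[N-:9][N+:3]#[C:2]C(F)(F)F`, a chain of three atoms with a group on each outer end: N9 carries a methyl group and the formal negative charge, N3 stands between N9 and C2 with the formal positive charge, and C2 carries a trifluoromethyl group and is tied to N3 by a triple bond. The other partner is `C[C:6]([N+](=O)[O-])=[CH2:1]`, whose carbon-carbon double bond has two unlike ends: C1 is a methylene end with two hydrogens, and C6 holds a methyl group and a nitro group.

Join the ends of the chain to the ends of the double bond and the product is `C[N:9]1[N:3]=[C:2](C(F)(F)F)[CH2:1][C@@:6]1(C)[N+](=O)[O-]`. Walk round its ring: N9, N3, C2, C1, C6 and back to N9, which makes five atoms. C2 has bonded to the methylene end and N9 to the carbon with the nitro group, so C2-C1 and N9-C6 are the two bonds that form. C1-C6 drops to a single bond, and C2-N3 drops to a double bond. N9-N3 is drawn as a single bond on both sides of the arrow. In the product, C1 stands between the carbon with the trifluoromethyl group and the carbon with the nitro group. C6 now has four different neighbours: the methyl group, the nitro group, N9 and C1. The product is drawn as one mirror-image form. In the calculation the reacting atoms form a ring of five atoms at the saddle point.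

Each number in a solvent rests on single points at the gas-phase geometries, in electronic energy at B3LYP-D3(BJ)/def2-SVP, and is set against the gas phase; the barrier is counted from the complex of the two partners; up to 0.5 kcal/mol counts as about the same. For this ring closure the calculation finds a barrier of 4.4 kcal/mol in the gas phase. In the conductor-like model acetonitrile lowers the barrier by 0.8 kcal/mol and toluene lowers it by 0.4 kcal/mol: the second counts as about the same as in the gas phase. C1 carries its two hydrogens on both sides of the arrow. In SMD acetonitrile lowers the barrier by 0.5 kcal/mol and toluene leaves it unchanged to the tenth of a kcal/mol: both count as about the same as in the gas phase. C6 keeps its methyl group and its nitro group throughout the step. Which of the two continuum models is used, the conductor-like one or SMD, moves the barrier by no more than 0.5 kcal/mol for either solvent. N3 is bonded only to N9 and C2 on both sides of the arrow. By charge is meant the IAO charge. The labelled atoms are the five atoms of the product's ring, N9, N3, C2, C1 and C6; at them C2-C1 and N9-C6 form, C1-C6 drops to a single bond and C2-N3 drops to a double bond. At the transition state the labelled atoms bear 0.18 e less charge, signs aside, than at the reactant end of the path. Take 100 steps computed alike whose labelled atoms bear over 0.10 e less charge, signs aside, at the transition state: acetonitrile in the conductor-like model lowers the barrier in 31 of them, leaves it about the same in 36 and raises it in 33; this step is among the 31 with the lower barrier; in SMD acetonitrile leaves this step's barrier about the same.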